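`CN(C)/[CH:3]=[CH:5]\[O:7][CH2:4]/[CH:1]=[CH:6]/C`

Let us start with the bonds. C3-C6 forms and O7-C4 breaks; those are the two events that the drawing demands. Around them the multiple bonds change places. C5-O7 rises to a double bond, and C4-C1 rises to a double bond. C3-C5 drops to a single bond, and C1-C6 drops to a single bond.

We write the reactant as `CN(C)/[CH:3]=[CH:5]\[O:7][CH2:4]/[CH:1]=[CH:6]/C`. The dimethylamino group is attached to C3, and C6 carries a methyl group. O7 links C5 to the methylene C4. The product is `CN(C)[C@H:3]([C@H:6](C)[CH:1]=[CH2:4])[CH:5]=[O:7]`. Here C5 and O7 make up an aldehyde, C1 and C4 a terminal vinyl group, and C3 and C6 are two neighbouring stereocentres.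

At the saddle point the reacting atoms form a ring of six atoms, and its shape is a chair. That structure and the minima on both sides of it were optimised at B3LYP-D3(BJ)/def2-SVP in the gas phase. Every other level on our board is a single point on those structures.

Now we need an energy, and a convention for it: what follows is electronic energy at B3LYP-D3(BJ)/def2-SVP in the gas phase wherever nothing else is named, with each barrier counted from the reactant at its lowest located minimum.

What do we want to know? How high is the barrier for this step? And by how much does the number differ when we keep the structures and change the level?

We take the shifts before the barriers themselves, one level at a time. For the single points with the Minnesota method, going from B3LYP-D3(BJ)/def2-SVP to M06-2X/6-31G(d)//B3LYP-D3(BJ)/def2-SVP, in electronic energy in the gas phase, raises the barrier, counted from the reactant at its lowest located minimum, by 9.8 kcal/mol. For the other single points, going from B3LYP-D3(BJ)/def2-SVP to PBE0-D3(BJ)/def2-TZVP//B3LYP-D3(BJ)/def2-SVP, in electronic energy in the gas phase, raises the barrier, counted from the reactant at its lowest located minimum, by 3.6 kcal/mol.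

With the shifts on the board we can write the barriers beside them, in the same order of levels. At the geometry's own level the calculation gives a 19.8 kcal/mol barrier in electronic energy above the reactant at its lowest located minimum at B3LYP-D3(BJ)/def2-SVP in the gas phase. Next on the board stands a 29.6 kcal/mol barrier in electronic energy above the reactant at its lowest located minimum at M06-2X/6-31G(d)//B3LYP-D3(BJ)/def2-SVP in the gas phase. The third entry is a 23.4 kcal/mol barrier in electronic energy above the reactant at its lowest located minimum at PBE0-D3(BJ)/def2-TZVP//B3LYP-D3(BJ)/def2-SVP in the gas phase.

That leaves the two ends of the step, reactant against product. What does the rearrangement return once the aldehyde is in place? The optimisation level yields a reaction energy of -12.1 kcal/mol in electronic energy between the separate, relaxed molecules of the two sides at B3LYP-D3(BJ)/def2-SVP in the gas phase. The second entry comes out as a reaction energy of -14.6 kcal/mol in electronic energy between the separate, relaxed molecules of the two sides at M06-2X/6-31G(d)//B3LYP-D3(BJ)/def2-SVP in the gas phase. For the third we write a reaction energy of -12.3 kcal/mol in electronic energy between the separate, relaxed molecules of the two sides at PBE0-D3(BJ)/def2-TZVP//B3LYP-D3(BJ)/def2-SVP in the gas phase.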